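Notes to self on this one, starting from the drawing: `CC(C)O[C:9](=[O:6])[CH:10]=[C:8]=[O:4].C[C:5]#[CH:7]>>CC(C)O[c:9]1[o:6][cH:7][c:5](C)[c:8](=[O:4])[cH:10]1`. C9 carries the isopropoxy group and the carbonyl oxygen O6, and it is joined through C10, which has one hydrogen, to the ketene carbon C8, which holds O4. On the alkyne, C5 bears the methyl group and C7 bears a hydrogen.

As drawn, from left to right, this step is a [4+2] cycloaddition of an alpha-oxoketene with an alkyne to a 4H-pyran-4-one.

Two bonds form, O6-C7 and C8-C5. C9-C10 rises to a double bond, O6-C9 drops to a single bond, C10-C8 drops to a single bond and C5-C7 drops to a double bond. The drawn product holds a ring of six atoms.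

What would one expect from the structures alone? The forecaster reasoned that C8 would be strongly electrophilic and that its in-plane orbitals would keep the barrier down. The alkyne was expected to be a poor partner, and the methyl group should give only weak donation. Placing C8 on the substituted carbon C5 should leave that methyl group unused, and the forecaster concluded that the barrier would sit somewhat above that of the best-matched orientation. For the overall energy, the forecaster reasoned that two weak pi bonds would become two new bonds. It expected the conjugated ring of the product to make the reaction very favourable.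

Now the energies. What follows is electronic energy at ωB97M-V/def2-TZVP on geometries from B3LYP-D3(BJ)/def2-SVP in the gas phase wherever nothing else is named, with each barrier counted from the separated molecules. The saddle point stands at a barrier in electronic energy above the separated molecules at ωB97M-V/def2-TZVP//B3LYP-D3(BJ)/def2-SVP in the gas phase that comes to 27.4 kcal/mol. The blind forecast of 23.0 kcal/mol for the barrier in electronic energy above the separated molecules at ωB97M-V/def2-TZVP//B3LYP-D3(BJ)/def2-SVP in the gas phase was 4.4 kcal/mol too low.

Next, the kind of energy. Zero-point energy is the vibrational energy a molecule keeps even in its lowest vibrational state. With that term included, the step shows a barrier in electronic energy with zero-point energy above the separated molecules at ωB97M-V/def2-TZVP//B3LYP-D3(BJ)/def2-SVP in the gas phase that comes to 28.7 kcal/mol. Enthalpy brings a barrier in enthalpy above the separated molecules at ωB97M-V/def2-TZVP//B3LYP-D3(BJ)/def2-SVP in the gas phase that comes to 28.1 kcal/mol. Free energy brings a barrier in free energy (harmonic, 1 atm) above the separated molecules at ωB97M-V/def2-TZVP//B3LYP-D3(BJ)/def2-SVP in the gas phase that comes to 39.1 kcal/mol. Treating the low modes differently gives a barrier in free energy (low modes after Grimme, 1 atm) above the separated molecules at ωB97M-V/def2-TZVP//B3LYP-D3(BJ)/def2-SVP in the gas phase that comes to 40.1 kcal/mol. The standard state comes next, with a barrier in free energy (harmonic, 1 M) above the separated molecules at ωB97M-V/def2-TZVP//B3LYP-D3(BJ)/def2-SVP in the gas phase that comes to 37.2 kcal/mol and then a barrier in free energy (low modes after Grimme, 1 M) above the separated molecules at ωB97M-V/def2-TZVP//B3LYP-D3(BJ)/def2-SVP in the gas phase that comes to 38.2 kcal/mol.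

Turning to the level of theory, with the saddle point and the minima on both sides kept as optimised at B3LYP-D3(BJ)/def2-SVP, the barrier in electronic energy above the separated molecules in the gas phase comes to 19.0 kcal/mol at B3LYP-D3(BJ)/def2-SVP, 23.2 kcal/mol at B3LYP-D3(BJ)/def2-TZVP, 22.3 kcal/mol at PBE0-D3(BJ)/def2-TZVP, 24.6 kcal/mol at ωB97X-D/def2-SVP and 27.4 kcal/mol at ωB97M-V/def2-TZVP. Going from B3LYP-D3(BJ)/def2-SVP to B3LYP-D3(BJ)/def2-TZVP//B3LYP-D3(BJ)/def2-SVP, in electronic energy in the gas phase, raises the barrier, counted from the separated molecules, by 4.2 kcal/mol. Next, going from B3LYP-D3(BJ)/def2-SVP to PBE0-D3(BJ)/def2-TZVP//B3LYP-D3(BJ)/def2-SVP, in electronic energy in the gas phase, raises the barrier, counted from the separated molecules, by 3.3 kcal/mol. Then, going from B3LYP-D3(BJ)/def2-SVP to ωB97X-D/def2-SVP//B3LYP-D3(BJ)/def2-SVP, in electronic energy in the gas phase, raises the barrier, counted from the separated molecules, by 5.6 kcal/mol.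

Where does the step lead? The path shows a reaction energy of -38.1 kcal/mol in electronic energy between the minima at the two ends of the path at ωB97M-V/def2-TZVP//B3LYP-D3(BJ)/def2-SVP in the gas phase. The same path has a reaction energy of -43.3 kcal/mol in electronic energy between the minima at the two ends of the path at B3LYP-D3(BJ)/def2-SVP in the gas phase. The overall balance comes to a reaction energy of -42.3 kcal/mol in electronic energy between the separate, relaxed molecules of the two sides at ωB97M-V/def2-TZVP//B3LYP-D3(BJ)/def2-SVP in the gas phase. The blind forecast of -65.0 kcal/mol for the reaction energy in electronic energy between the separate, relaxed molecules of the two sides at ωB97M-V/def2-TZVP//B3LYP-D3(BJ)/def2-SVP in the gas phase was 22.7 kcal/mol too low.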